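The question: what is the barrier of the step `C=C[C:5]#[N+:8][O-:9].CO[C:4]#[CH:1]>>C=C[c:5]1[n:8][o:9][c:4](OC)[cH:1]1`, and what does that number depend on? In `C=C[C:5]#[N+:8][O-:9]`, C5 carries a vinyl group and is triple-bonded to N8, which bears O9. In `[CH:1]#[C:4]OC`, C4 carries a methoxy group and C1 a hydrogen, and a triple bond joins these two carbons. C5-C1 and O9-C4 form, and a ring of five atoms closes in the product. The step drawn here, read from left to right, is a 1,3-dipolar cycloaddition of a nitrile oxide to an alkyne.

The forecaster reasoned that the vinyl group on C5 would lower the empty orbital of the dipole a little. That orbital should pair well with an alkyne made electron-rich by its methoxy group. The forecaster assumed that an alkyne would be a bit less reactive than an alkene toward this dipole, but it judged that the methoxy donor and the orbital match would compensate. The barrier should therefore be on the lower side for nitrile oxide additions to alkynes. The forecaster reasoned that an aromatic ring would form from a linear dipole and an alkyne, and it expected a strongly exothermic reaction.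

For the energies, unless something else is named, barriers are counted from the separated molecules and given in electronic energy, in the gas phase, at ωB97M-V/def2-TZVP//B3LYP-D3(BJ)/def2-SVP. The calculation places the saddle point at a barrier of 14.2 kcal/mol in electronic energy above the separated molecules at ωB97M-V/def2-TZVP//B3LYP-D3(BJ)/def2-SVP in the gas phase. The blind forecast of 10.0 kcal/mol for the barrier in electronic energy above the separated molecules at ωB97M-V/def2-TZVP//B3LYP-D3(BJ)/def2-SVP in the gas phase turned out 4.2 kcal/mol too low.

The minimum at the reactant end of the path is a starting point of its own, and it carries a barrier of 19.0 kcal/mol in electronic energy above the complex of the two partners at ωB97M-V/def2-TZVP//B3LYP-D3(BJ)/def2-SVP in the gas phase. Counted from the complex of the two partners the barrier in electronic energy at B3LYP-D3(BJ)/def2-SVP in the gas phase is 6.5 kcal/mol higher than counted from the separated molecules. One caution: in a basis of this size each partner borrows the other's basis functions once the two are close, which lowers the complex and the transition state by a few kcal/mol against the separated molecules (basis-set superposition).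

The next thing to vary is the method, with the geometries kept. Side by side, the barrier in electronic energy above the separated molecules in the gas phase, always with the saddle point and the minima on both sides as optimised at B3LYP-D3(BJ)/def2-SVP, comes to 8.6 kcal/mol at B3LYP-D3(BJ)/def2-SVP, 9.2 kcal/mol at PBE0-D3(BJ)/def2-SVP, 11.5 kcal/mol at PBE0-D3(BJ)/def2-TZVP, 12.7 kcal/mol at ωB97X-D/def2-SVP and 14.2 kcal/mol at ωB97M-V/def2-TZVP. Taken one at a time, going from B3LYP-D3(BJ)/def2-SVP to PBE0-D3(BJ)/def2-SVP//B3LYP-D3(BJ)/def2-SVP, in electronic energy in the gas phase, moves the barrier, counted from the separated molecules, by 0.6 kcal/mol: the two values count as about the same. Next, going from B3LYP-D3(BJ)/def2-SVP to PBE0-D3(BJ)/def2-TZVP//B3LYP-D3(BJ)/def2-SVP, in electronic energy in the gas phase, raises the barrier, counted from the separated molecules, by 2.9 kcal/mol. Finally, going from B3LYP-D3(BJ)/def2-SVP to ωB97X-D/def2-SVP//B3LYP-D3(BJ)/def2-SVP, in electronic energy in the gas phase, raises the barrier, counted from the separated molecules, by 4.1 kcal/mol.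

Solvent enters last, as a continuum. The barrier, counted from the separated molecules, rises by 2.1 kcal/mol on the way from the gas phase into a conductor-like polarizable continuum model of acetonitrile, at B3LYP-D3(BJ)/def2-SVP, in electronic energy, and the barrier, counted from the separated molecules, rises by 2.0 kcal/mol on the way from the gas phase into the SMD (solvation model based on density) continuum model of acetonitrile, at B3LYP-D3(BJ)/def2-SVP, in electronic energy. For the other solvent, the barrier, counted from the separated molecules, rises by 1.2 kcal/mol on the way from the gas phase into a conductor-like polarizable continuum model of toluene, at B3LYP-D3(BJ)/def2-SVP, in electronic energy, and the barrier, counted from the separated molecules, rises by 1.6 kcal/mol on the way from the gas phase into the SMD (solvation model based on density) continuum model of toluene, at B3LYP-D3(BJ)/def2-SVP, in electronic energy.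

The step closes with a reaction energy that comes to -88.7 kcal/mol in electronic energy between the minima at the two ends of the path at ωB97M-V/def2-TZVP//B3LYP-D3(BJ)/def2-SVP in the gas phase. The path also shows a reaction energy that comes to -82.5 kcal/mol in electronic energy between the minima at the two ends of the path at B3LYP-D3(BJ)/def2-SVP in the gas phase. The two sides give a reaction energy that comes to -95.0 kcal/mol in electronic energy between the separate, relaxed molecules of the two sides at ωB97M-V/def2-TZVP//B3LYP-D3(BJ)/def2-SVP in the gas phase. The blind forecast of -75.0 kcal/mol for the reaction energy in electronic energy between the separate, relaxed molecules of the two sides at ωB97M-V/def2-TZVP//B3LYP-D3(BJ)/def2-SVP in the gas phase turned out 20.0 kcal/mol too high.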